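`[O:6](C)[c:7]1ccc(C2CNC(=O)c3n(CCO)nc(C(C)(C)C)c3N=2)[cH:1][c:4]1-[c:2]1[c:3](cc(OC)c[cH:5]1)OC`

A: The bond that turns is C4-C2 in `[O:6](C)[c:7]1ccc(C2CNC(=O)c3n(CCO)nc(C(C)(C)C)c3N=2)[cH:1][c:4]1-[c:2]1[c:3](cc(OC)c[cH:5]1)OC`, molecule A. C2 belongs to a benzene ring with two methoxy groups, and C4 to a benzene ring that also carries an imine carbon.

B: That imine sits in a ring with an amide, fused to a pyrazole. The pyrazole holds a tertiary butyl group on carbon and a hydroxyethyl chain on nitrogen.

A: The origin of both geometries and energies is OrbMol v2, which is a neural network potential.

B: Around C4-C2 of molecule A, C7 bears a methoxy group, C1 bears a hydrogen, C3 bears a methoxy group and C5 bears a hydrogen.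

A: In `c1cc[c:12]([c:14](-[c:13]2[cH:10]ccc[c:11]2[N:17]2CCNCC2)[c:16]1[O:9]C)OC`, molecule B, the turning bond is C14-C13, again between benzene rings. The ring of C13 carries a piperazine through N17, and the far nitrogen of that piperazine holds a hydrogen.

B: Next to the axis of molecule B, C11 bears a nitrogen substituent, C10 bears a hydrogen, C16 bears a methoxy group and C12 bears a methoxy group.

A: Then `Fc1cc[c:22](cc1)-[n:20]1nc(C(N[C@@H](C2CCCCC2)C(=O)N)=O)[cH:18][c:23]1-[c:21]1[c:25](ccc[c:26]1OC)[O:24]C`, molecule C, turns about C21-C23, which links a benzene ring to a pyrazole. A fluorine sits opposite the attachment point of the ring on N20.

B: The pyrazole also carries an amide arm, and that arm ends in a carbon holding a cyclohexane ring and a primary amide. Of the four atoms beside the axis of molecule C, C25 bears a methoxy group, C26 bears a methoxy group, N20 bears an aryl ring and C18 bears a hydrogen.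

A: Each shows a rotation around the bond linking two aromatic rings, by way of the flat form.

B: Take them in order. In the flat form of molecule A C7 lines up with C5, and C1 with C3, and at the saddle point, where C7 of molecule A meets C5, O6···H5 is down to 1.94 Å.

A: The twist about C4-C2 of molecule A goes from about 55° at the start to 1° at the saddle point and to about 55° at the end.

B: In the flat form of molecule B C16 lines up with C10, and C12 with C11, and where C16 of molecule B passes C10, O9···H10 closes to 2.06 Å in the transition state.

A: The twist of one ring against the other of molecule B is about 70° at the start, 15° in the transition structure and about 60° at the end. The group joined through O9-C16 of molecule B turns as well. A turn about C11-N17 of molecule B comes with the motion.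

B: Going through the plane brings C25 of molecule C past C18 and C26 past N20, and where C25 of molecule C passes C18, O24···H18 closes to 2.02 Å at the transition state.

A: At the start the angle between the two ring planes of molecule C is about 60°, at the transition state 1°, at the end about 60°. The group joined through N20-C22 of molecule C turns as well.

B: How do the three barriers rank?

A: Gas-phase electronic energy is meant, measured from the starting minimum. The computation finds a barrier of 9.2 kcal/mol for molecule A.

B: A single starting conformer stands behind each barrier.

A: The other two entries are a barrier of 15.6 kcal/mol for molecule C and a climb of 31.5 kcal/mol to the saddle point for molecule B.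

B: From the lowest barrier to the highest the order is molecule A, molecule C, molecule B.

A: And where does each path finish?

B: The end of molecule A lies at 0.0 kcal/mol against the start, which counts as level. Counted from the start, the final form of molecule B is 2.5 kcal/mol higher. The end minus the start of molecule C comes to 0.5 kcal/mol, and the two count as level.

A: One way over the top was located in each molecule, and others may exist.

B: What stands behind the energies from this calculation?

A: The potential stands in for ωB97M-V with def2-TZVPD.

B: Now lay the three drawings side by side, with the pyrazoles, the piperazine and the amide arms in view.

A: These molecules differ in more than the groups next to the axis.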